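Student: How high is the barrier of this step, and which number deserves the name?

Tutor: Start with what is drawn: `C=C/[CH:9]=[C:3](C(F)(F)C(F)(F)F)\[CH:6]=[CH:8]/[CH3:5]>>C=C[CH2:9]/[C:3](C(F)(F)C(F)(F)F)=[CH:6]\[CH:8]=[CH2:5]`. H5 sits on the methyl carbon C5, at one end of a chain that runs through C8, C6 and C3 to C9. C9 carries a vinyl group. C3, its neighbour, carries the pentafluoroethyl group. The bond H5-C9 forms and the bond H5-C5 breaks. The step drawn here, read from left to right, is a [1,5]-sigmatropic hydrogen shift.

From these structures one would expect H5 to pass from C5 to C9 in one cyclic motion with no charge build-up. The forecaster reasoned that the barrier should come mainly from the cost of bending the chain into a ring. The forecaster argued that the group on C3 stood at neither end of the chain and that its pull should have little direct effect. It expected the barrier of an unactivated shift.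

For the energy of the whole step, the forecaster reasoned that the reactant had a conjugated triene and that the product had only a conjugated diene plus an isolated vinyl group. That lost conjugation should cost energy. Relief around the cis methyl group should pay back part of that cost. The forecaster concluded that the step should be mildly uphill.

Now to the numbers. For what comes here, unless something else is named, an energy here is an electronic energy at ωB97M-V/def2-TZVP on geometries from B3LYP-D3(BJ)/def2-SVP in the gas phase and a barrier is counted from the reactant at its lowest located minimum. The calculation gives a 41.1 kcal/mol barrier in electronic energy above the reactant at its lowest located minimum at ωB97M-V/def2-TZVP//B3LYP-D3(BJ)/def2-SVP in the gas phase. The blind forecast of 34.0 kcal/mol for the barrier in electronic energy above the reactant at its lowest located minimum at ωB97M-V/def2-TZVP//B3LYP-D3(BJ)/def2-SVP in the gas phase turned out 7.1 kcal/mol too low.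

That is one number for the saddle point, and there are others. Adding zero-point energy leaves a 38.1 kcal/mol barrier in electronic energy with zero-point energy above the reactant at its lowest located minimum at ωB97M-V/def2-TZVP//B3LYP-D3(BJ)/def2-SVP in the gas phase.

The enthalpy of activation is the heat content of the saddle point minus that of the reactant, with the vibrational and thermal energy of the molecule included.

For this step the enthalpy comes out as a 37.5 kcal/mol barrier in enthalpy above the reactant at its lowest located minimum at ωB97M-V/def2-TZVP//B3LYP-D3(BJ)/def2-SVP in the gas phase. Harmonic free energy brings a 38.6 kcal/mol barrier in free energy (harmonic, 1 atm) above the reactant at its lowest located minimum at ωB97M-V/def2-TZVP//B3LYP-D3(BJ)/def2-SVP in the gas phase. Treating the low modes after Grimme yields a 38.8 kcal/mol barrier in free energy (low modes after Grimme, 1 atm) above the reactant at its lowest located minimum at ωB97M-V/def2-TZVP//B3LYP-D3(BJ)/def2-SVP in the gas phase. On the molar standard state, the harmonic treatment stands at a 38.6 kcal/mol barrier in free energy (harmonic, 1 M) above the reactant at its lowest located minimum at ωB97M-V/def2-TZVP//B3LYP-D3(BJ)/def2-SVP in the gas phase. The same state with Grimme's low modes has a 38.8 kcal/mol barrier in free energy (low modes after Grimme, 1 M) above the reactant at its lowest located minimum at ωB97M-V/def2-TZVP//B3LYP-D3(BJ)/def2-SVP in the gas phase.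

Where does the step lead? The path has a reaction energy of 1.5 kcal/mol in electronic energy between the minima at the two ends of the path at ωB97M-V/def2-TZVP//B3LYP-D3(BJ)/def2-SVP in the gas phase. Its geometries also carry a reaction energy of 2.9 kcal/mol in electronic energy between the minima at the two ends of the path at B3LYP-D3(BJ)/def2-SVP in the gas phase. The step has a reaction energy of 3.4 kcal/mol in electronic energy between the reactant and the product, each at its lowest located minimum at ωB97M-V/def2-TZVP//B3LYP-D3(BJ)/def2-SVP in the gas phase. The blind forecast of 3.0 kcal/mol for the reaction energy in electronic energy between the reactant and the product, each at its lowest located minimum at ωB97M-V/def2-TZVP//B3LYP-D3(BJ)/def2-SVP in the gas phase turned out 0.4 kcal/mol too low, which counts as a hit.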